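`C[C:1](=O)[CH2:8][C:3]#[N:9]`

Student: When a paper quotes a barrier for this acyl shift, how far does that number depend on the level that was used?

Tutor: Start with the ring of atoms in which the bonds change. At the saddle point the reacting atoms C1, C8, C3 and N9 form a ring of four. To see where it comes from, read the reactant `C[C:1](=O)[CH2:8][C:3]#[N:9]`. The acyl carbon C1 carries a methyl group and an oxygen, and it is bonded to the methylene carbon C8. C8 in turn holds the cyano carbon C3, which ends in N9. Now read the product `C[C:1](=O)[N:9]=[C:3]=[CH2:8]`. There C1 sits on nitrogen, and the methylene group has become the free end of a chain of cumulated double bonds. So the acetyl group has to travel from one end of the three-atom unit to the other: C1-N9 forms and C1-C8 breaks. In the drawn structures C8-C3 rises to a double bond, and C3-N9, drawn triple in the reactant, is drawn double in the product. Nothing else in the molecule changes its connections, and the whole reaction is `C[C:1](=O)[CH2:8][C:3]#[N:9]>>C[C:1](=O)[N:9]=[C:3]=[CH2:8]`.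

The saddle point and the minima on both sides of it were optimised at B3LYP-D3(BJ)/def2-SVP, and every other level enters as a single point on those geometries. That leaves three questions open. How high is the climb at the geometry's own level? What do the other levels give for the same climb? And what does each give for the energy of the product against the reactant?

A word on conventions comes before any energy: barriers are counted from the minimum at the reactant end of the path; unless something else is named they are given in electronic energy, in the gas phase, at B3LYP-D3(BJ)/def2-SVP. For the acyl shift the calculation gives a barrier of 63.8 kcal/mol in electronic energy above the minimum at the reactant end of the path at B3LYP-D3(BJ)/def2-SVP in the gas phase. Taking the dispersion term away from the same functional, it gives a barrier of 64.5 kcal/mol in electronic energy above the minimum at the reactant end of the path at B3LYP/def2-SVP//B3LYP-D3(BJ)/def2-SVP in the gas phase. The next functional, now with another basis set, yields a barrier of 64.7 kcal/mol in electronic energy above the minimum at the reactant end of the path at M06-2X/def2-TZVP//B3LYP-D3(BJ)/def2-SVP in the gas phase. The last functional in the row yields a barrier of 65.9 kcal/mol in electronic energy above the minimum at the reactant end of the path at ωB97M-V/def2-TZVP//B3LYP-D3(BJ)/def2-SVP in the gas phase.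

Now the two ends of the path. At the geometry's own level the calculation finds a reaction energy of 16.1 kcal/mol in electronic energy between the minima at the two ends of the path at B3LYP-D3(BJ)/def2-SVP in the gas phase. In the same order as above, there follows a reaction energy of 15.2 kcal/mol in electronic energy between the minima at the two ends of the path at B3LYP/def2-SVP//B3LYP-D3(BJ)/def2-SVP in the gas phase. Then comes a reaction energy of 19.7 kcal/mol in electronic energy between the minima at the two ends of the path at M06-2X/def2-TZVP//B3LYP-D3(BJ)/def2-SVP in the gas phase. The row closes with a reaction energy of 20.4 kcal/mol in electronic energy between the minima at the two ends of the path at ωB97M-V/def2-TZVP//B3LYP-D3(BJ)/def2-SVP in the gas phase.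

That brings us to your question proper, the shifts of the barrier against the geometry's own level. As for dispersion, at B3LYP-D3(BJ)/def2-SVP, in electronic energy, the D3(BJ) dispersion term moves the barrier, counted from the minimum at the reactant end of the path, by 0.8 kcal/mol, which counts as about the same. As for the second functional, going from B3LYP-D3(BJ)/def2-SVP to M06-2X/def2-TZVP//B3LYP-D3(BJ)/def2-SVP, in electronic energy in the gas phase, moves the barrier, counted from the minimum at the reactant end of the path, by 0.9 kcal/mol, which counts as about the same. As for the third, going from B3LYP-D3(BJ)/def2-SVP to ωB97M-V/def2-TZVP//B3LYP-D3(BJ)/def2-SVP, in electronic energy in the gas phase, raises the barrier, counted from the minimum at the reactant end of the path, by 2.1 kcal/mol.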